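The reactant `C[C:7]1=[CH:1][C:2](O)(O)[NH:4][NH:8]1` is a five-membered ring as drawn. C2 carries two hydroxyl groups and is bonded on one side to the nitrogen N4 and on the other to the ring carbon C1. C7 carries a methyl group, is double-bonded to C1 and is attached to the nitrogen N8, which in turn is joined to N4. Each nitrogen bears one hydrogen. In the product `[H]/[N:4]=[NH+:8]\[C:7](C)=[CH:1]/[C-:2](O)O` the ring is gone: C2-N4 breaks, and the chain that remains is drawn with a negative formal charge on C2, still holding both hydroxyl groups, and a positive formal charge on N8. N4-N8, single in the reactant, rises to a double bond. The whole step is `C[C:7]1=[CH:1][C:2](O)(O)[NH:4][NH:8]1>>[H]/[N:4]=[NH+:8]\[C:7](C)=[CH:1]/[C-:2](O)O`. At the saddle point the reacting atoms form a ring of five atoms.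

The saddle point and the minima on either side of it were optimised at B3LYP-D3(BJ)/def2-SVP in the gas phase, and every other level treated below is a single point on those structures. Two questions are open. How does the barrier respond when the level is changed? And what part of the number belongs to the dispersion term? On the convention, barriers are counted from the minimum at the reactant end of the path; unless something else is named they are given in electronic energy, in the gas phase, at B3LYP-D3(BJ)/def2-SVP.

The dispersion term comes to the fore when the same geometries are evaluated with and without it: at B3LYP-D3(BJ)/def2-SVP, in electronic energy, the D3(BJ) dispersion term moves the barrier, counted from the minimum at the reactant end of the path, by 0.4 kcal/mol, which counts as about the same. Next comes the change of level to a different functional and basis set: set against B3LYP-D3(BJ)/def2-SVP, M06-2X/def2-TZVP//B3LYP-D3(BJ)/def2-SVP raises the barrier, counted from the minimum at the reactant end of the path, by 8.4 kcal/mol, both in electronic energy in the gas phase. For the remaining level of the series, set against B3LYP-D3(BJ)/def2-SVP, ωB97M-V/def2-TZVP//B3LYP-D3(BJ)/def2-SVP raises the barrier, counted from the minimum at the reactant end of the path, by 9.3 kcal/mol, both in electronic energy in the gas phase.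

What, then, are the barriers themselves for the opening of this ring? In the same order of levels, with the saddle point and the minima on both sides kept as optimised at B3LYP-D3(BJ)/def2-SVP, the barrier in electronic energy above the minimum at the reactant end of the path in the gas phase comes to 39.3 kcal/mol at B3LYP-D3(BJ)/def2-SVP, 39.7 kcal/mol at B3LYP/def2-SVP, 47.7 kcal/mol at M06-2X/def2-TZVP and 48.6 kcal/mol at ωB97M-V/def2-TZVP.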